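`C1C[C@:5](c2ccncc2)([CH:2]2[CH2:8][CH2:6][N:3]([CH2:4]c3ccc(Br)cc3)[CH2:7][CH2:1]2)C(NC1=O)=O`

A: Start with the rings. A glutarimide ring holds C5 as its quaternary carbon, and C5 bears a pyridine ring through the carbon opposite the pyridine nitrogen. C5 also bonds to C2 of a piperidine ring, whose nitrogen N3 carries C4, a methylene leading to a bromophenyl ring. `C1C[C@:5](c2ccncc2)([CH:2]2[CH2:8][CH2:6][N:3]([CH2:4]c3ccc(Br)cc3)[CH2:7][CH2:1]2)C(NC1=O)=O`

B: Behind both energies and geometries stands OrbMol v2, which is a neural network potential. Which atoms fold?

A: The ring C1-C7-N3-C6-C8-C2 folds, with C4 on N3 and C5 on C2 as the groups it carries at opposite ends. The imide ring and its carbonyls stay outside the moving ring. The step is a piperidine ring moving out of its chair.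

B: How do those groups stand at the outset, axial or equatorial?

A: C4 on N3 is axial and C5 on C2 is equatorial in the starting chair. A chair with an axial group need not be the lower of the ring's two chairs.

B: Where does the ring go, and does N3 change its shape on the way?

A: From the chair the ring goes over to a twist-boat. The sum of the three bond angles at N3 reads 339° at the top of the barrier, against about 335° in the chair and about 335° in the twist-boat.

B: And the pucker of the whole ring?

A: In the chair the ring's puckering amplitude is 0.56 Å, at the top of the barrier 0.54 Å, in the twist-boat 0.77 Å.

B: What does the climb cost?

A: Energies are gas-phase electronic energy, counted from the starting minimum, where nothing else is named. The path crosses a saddle point 10.0 kcal/mol above the start in electronic energy. The path was followed from a single initial conformer.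

B: And the end point?

A: The end lies 4.9 kcal/mol above the start in electronic energy. The twist-boat sits behind a return barrier of 5.1 kcal/mol in electronic energy.

B: What do thermal terms add?

A: Vibrational corrections give a free energy barrier of 11.2 kcal/mol at 298 K (low modes after Grimme). In free energy at 298 K the end lies at 5.4 kcal/mol against the start.

B: What stands behind these numbers?

A: The potential stands in for ωB97M-V in def2-TZVPD.

B: And beyond the twist-boat?

A: This is the first leg of a ring inversion; the way on to the other chair was not computed.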